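Let us take the structures slowly, one atom at a time, and see what sits where. On the board we have `C[C:1](C)=[S+:3][O-:2].O=C/[CH:9]=[CH:6]/C(F)(F)F>>C[C:1]1(C)[S:3][O:2][C@H:9](C=O)[C@H:6]1C(F)(F)F`. C1 carries two methyl groups and a double bond to S3, and S3 carries O2. The drawing gives S3 a positive formal charge and O2 a negative one. In the other molecule, C6 and C9 are joined by a double bond. C9 carries a formyl group and one hydrogen, while C6 carries a trifluoromethyl group and one hydrogen.

Now we turn to the right-hand side of the arrow. C1 is bonded to C6 and O2 is bonded to C9, so a ring of five atoms closes, running C1, S3, O2, C9, C6 and back to C1. Two bonds form: C1-C6 and O2-C9. C1-S3 drops to a single bond, and C6-C9 drops to a single bond. O2 stays attached to S3, and the formal charges are gone from the drawing. The two methyl groups, the formyl group and the trifluoromethyl group all stand outside the ring, and C6 and C9 are drawn as stereocentres.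

The step drawn here, read from left to right, is a 1,3-dipolar cycloaddition of a sulfine (a thiocarbonyl oxide) to an alkene.

Several things are open at this point. Does the path run through one stage or several? Where along it does the transition state lie, and how high is it? Do the two new bonds change together, or one after the other? And how much energy separates the two ends of the path?

We need our conventions on the board before any number goes up. The level is B3LYP-D3(BJ)/def2-SVP in the gas phase and the energies are given in electronic energy, unless something else is named; a barrier is counted from the complex of the two partners. Charges are IAO charges and bond orders are Wiberg bond orders in the IAO basis.

Our eyes go to the two pairs of atoms that are bonded in the drawn ring: at 2% of the stretch of the path in which the bonds change the electronic energy at B3LYP-D3(BJ)/def2-SVP in the gas phase is 7.5 kcal/mol above the complex of the two partners, with C1-C6 at 2.75 Å (bond order 0.06), O2-C9 at 2.52 Å (0.07).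

Next we ask about the shape of the whole path. The path has a single stage.

Then we look for the saddle point. The transition state comes at 49% of the stretch of the path in which the bonds change. As for its character, judged by how far the bond changes have come, the transition state is early. The calculation gives this saddle point a barrier in electronic energy above the complex of the two partners at B3LYP-D3(BJ)/def2-SVP in the gas phase that comes to 18.3 kcal/mol. Right beside it stands a barrier in electronic energy above the complex of the two partners at ωB97M-V/def2-TZVP//B3LYP-D3(BJ)/def2-SVP in the gas phase that comes to 27.2 kcal/mol.

Now we take the two new bonds one at a time. C1-C6 reaches half of its change at 54% of the stretch of the path in which the bonds change, and O2-C9 reaches half of its change at 61% of that stretch.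

Then we read the same two distances and their bond orders once more, on the far side of the saddle point: at 98% of the stretch of the path in which the bonds change the electronic energy at B3LYP-D3(BJ)/def2-SVP in the gas phase is 13.2 kcal/mol below the complex of the two partners, with C1-C6 at 1.68 Å (bond order 0.91), O2-C9 at 1.56 Å (0.89).

At 98% of that stretch the path is not yet at its end: the energy there lies 12.0 kcal/mol above the minimum at the product end of the path. For the step the calculation finds a reaction energy in electronic energy between the minima at the two ends of the path at B3LYP-D3(BJ)/def2-SVP in the gas phase that comes to -25.2 kcal/mol. A basis as small as def2-SVP describes oxidised sulfur poorly. With the geometries unchanged, a better level, ωB97M-V/def2-TZVP, gives this step a reaction energy of -22.3 kcal/mol.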